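`CC(C)/[CH:5]=[S+:3]/[O-:4].CC(C)(C)[C:9]#[CH:7]>>CC(C)[C@H:5]1[S:3][O:4][CH:7]=[C:9]1C(C)(C)C`

`CC(C)/[CH:5]=[S+:3]/[O-:4].Fc1cc(F)cc([C:9]#[CH:7])c1>>CC(C)[C@H:5]1[S:3][O:4][CH:7]=[C:9]1c1cc(F)cc(F)c1`

The pair shown is made of two reactions of a single class: from left to right as drawn, a 1,3-dipolar cycloaddition of a sulfine (a thiocarbonyl oxide) to an alkyne each time.

The single change between the two structures: the group on C9 is tert-butyl in the tert-butyl member and 3,5-difluorophenyl in the 3,5-difluorophenyl member. The left-hand side of each reaction holds two separate molecules. One is the same sulfine in both members: C5, carrying an isopropyl group and a hydrogen, is double-bonded to S3, and S3 is bonded to O4, with a formal positive charge on S3 and a formal negative charge on O4. The other is a terminal alkyne, with C9 triple-bonded to C7, a hydrogen on C7 and the varied group on C9. The right-hand side of each reaction is one neutral molecule with a ring of five atoms: C5, S3, O4, C7, C9. Two bonds are new there: C5-C9 forms between the sulfine carbon and the substituted alkyne carbon, and O4-C7 forms between the sulfine oxygen and the terminal alkyne carbon. C5-S3 drops to a single bond. C9-C7, triple on the left-hand side, is a double bond in the ring. The formal charges on S3 and O4 are gone. No link between two atoms is lost. The changed group stands directly on C9, an atom whose bonds change: on an alkyne carbon on the left-hand side, on a ring carbon bonded to C5 and C7 on the right-hand side. In the tert-butyl member, C9 carries a quaternary carbon with three methyl groups. In the 3,5-difluorophenyl member, C9 carries a carbon of the phenyl ring. The two fluorine atoms of that group stand further off, meta to that carbon.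

The level B3LYP-D3(BJ)/def2-SVP and electronic energy are common to the four reaction energies; in the solvent model no structure is relaxed again: reactants and products stand as optimised in the gas phase; for both members the reaction energy is taken between the separate, relaxed molecules of the two sides, right-hand side less left-hand side; reaction energies are ranked with their signs, the more negative being the lower, and not ranked at 1.0 kcal/mol or less apart.

The reaction energies in the gas phase are -62.8 kcal/mol (the tert-butyl member) and -66.9 kcal/mol (the 3,5-difluorophenyl member): the 3,5-difluorophenyl member is lower in reaction energy by 4.1 kcal/mol.

The tert-butyl member has a reaction energy of -60.1 kcal/mol in a conductor-like polarizable continuum model of toluene, the 3,5-difluorophenyl member one of -64.6 kcal/mol: the 3,5-difluorophenyl member is lower in reaction energy by 4.5 kcal/mol.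

The 3,5-difluorophenyl member's reaction energy less the tert-butyl member's equals the energy of an exchange on paper, in which the 3,5-difluorophenyl member's reaction runs forwards and the tert-butyl member's backwards.

Between the gas phase and the conductor-like model of toluene the shifts in reaction energy are +2.7 kcal/mol for the tert-butyl member, +2.3 kcal/mol for the 3,5-difluorophenyl member; the difference reads -4.1 kcal/mol in the gas phase and -4.5 kcal/mol in the conductor-like model of toluene and so changes by 0.4 kcal/mol.

Within the class (566 counted pairs from 461 reactions), the median sizes are 2.5 kcal/mol for the shift of a reaction energy and 0.3 kcal/mol for the change of a difference; in eight pairs out of ten the change stays at 0.5 kcal/mol or less; a lower member can be named in the gas phase in 435 pairs: in the conductor-like model of toluene the same member is lower in 422, the other in none, and the call is too close in 13; this pair was itself counted.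

Given a further pair from this class, take the difference as it stands in the gas phase and use that value in the conductor-like model of toluene: eight pairs out of ten stay within 0.5 kcal/mol; in 422 of the 435 ranked pairs the lower member stays the same; for a single reaction energy the median shift is 2.5 kcal/mol, two times the difference's 0.3 kcal/mol or more; the counts compare one setting with the other and give no verdict on the continuum model.

This pair's own difference changes by 0.4 kcal/mol between the two settings, within the rule's 0.5 kcal/mol; in the gas phase as in the conductor-like model of toluene, the lower reaction energy belongs to the 3,5-difluorophenyl member.

How often such an estimate holds was counted on some computed cases of the class; for further cases it may hold less often.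

The def2-SVP basis is too small for the bonds of oxidised sulfur. The gas-phase reaction energies are better taken from ωB97M-V/def2-TZVP, which on the same geometries gives -49.6 kcal/mol for the tert-butyl member and -53.4 kcal/mol for the 3,5-difluorophenyl member.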